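`[CH:7]#[N+:9][S-:8].C[C:3](C)=[CH:2]c1ncco1>>C[C:3]1(C)[CH:7]=[N:9][S:8][C@@H:2]1c1ncco1`

`C[C:7]#[N+:9][S-:8].C[C:3](C)=[CH:2]c1ncco1>>C[C:7]1=[N:9][S:8][C@H:2](c2ncco2)[C:3]1(C)C`

Read from left to right, both reactions drawn here are of one class: each is a 1,3-dipolar cycloaddition of a nitrile sulfide to an alkene.

One change separates the two structures: C7 of the nitrile sulfide carries a hydrogen atom in the hydrogen member and a methyl group in the methyl member. The rest of the drawing is shared. The nitrile sulfide is a three-atom chain of C7, N9 and S8, with a formal positive charge on N9 and a formal negative charge on S8, and C7-N9 is drawn as a triple bond. The alkene partner is the same molecule in both reactions. C2 and C3 share a double bond, C3 holds two methyl groups, and C2 holds one hydrogen atom and an oxazole ring, attached through the ring carbon between its nitrogen and oxygen. Two bonds form: C7-C3 and S8-C2. Nothing is drawn as breaking. C3-C2 drops to a single bond, and C7-N9 is drawn as a double bond in the products. Note for later: the changed group sits directly on C7, a reacting atom that gains a bond. Each product has a five-membered ring of one sulfur, one nitrogen and three carbons. Its atoms are linked S8, N9, C7, C3, C2 and back to S8, with the oxazole ring on C2 and both methyl groups of the alkene on C3.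

The geometries come from B3LYP-D3(BJ)/def2-SVP for both levels; the barriers are told in electronic energy, in the gas phase; gaps of 1.0 kcal/mol or less are left uncalled; for either member a barrier is the height above the separated molecules.

For the hydrogen member the barrier at B3LYP-D3(BJ)/def2-SVP is 5.7 kcal/mol, for the methyl member it is 7.8 kcal/mol: the two lie 2.1 kcal/mol apart, and the hydrogen member has the lower barrier.

The hydrogen member's barrier stands at 11.4 kcal/mol and the methyl member's at 13.3 kcal/mol at ωB97M-V/def2-TZVP: the two lie 1.9 kcal/mol apart, and the hydrogen member has the lower barrier.

Set against B3LYP-D3(BJ)/def2-SVP, ωB97M-V/def2-TZVP moves the hydrogen member's barrier by +5.7 kcal/mol and the methyl member's by +5.5 kcal/mol; taken as the methyl member's barrier less the hydrogen member's, the gap is +2.1 kcal/mol at B3LYP-D3(BJ)/def2-SVP and +1.9 kcal/mol at ωB97M-V/def2-TZVP, a move of 0.2 kcal/mol.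

Taking the counted pairs of the class together, 522 pairs of 364 reactions, the median size of a barrier's move is 5.1 kcal/mol, that of a gap's move 0.4 kcal/mol; 0.8 kcal/mol or less holds for eight of ten gaps; of the 284 pairs whose gap is called at B3LYP-D3(BJ)/def2-SVP, the order is kept at ωB97M-V/def2-TZVP by 243, turned round by none and too close to call for 41; this pair is one of those counted.

Should a further pair of this class come up, what the gap is at B3LYP-D3(BJ)/def2-SVP serves as the estimate at ωB97M-V/def2-TZVP, and 0.8 kcal/mol is what eight of ten keep within; a single barrier is another matter: its median move, 5.1 kcal/mol, is at least twice the gap's, 0.4 kcal/mol; the 0.8 kcal/mol comes from the spread of the gaps' moves and holds nothing of the error of either level.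

This pair's own move of the gap, 0.2 kcal/mol, lies within the 0.8 kcal/mol of eight in ten; the hydrogen member has the lower barrier at B3LYP-D3(BJ)/def2-SVP and at ωB97M-V/def2-TZVP alike: the order holds.

How often such an estimate holds was counted on some computed cases of the class; for further cases it may hold less often.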